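What sits on the reacting atoms of `C[C@:3](Oc1ccccc1)([CH2:4][CH:2]=[CH2:6])[CH:7]=[CH2:8]>>C/[C:3](Oc1ccccc1)=[CH:7]/[CH2:8][CH2:6][CH:2]=[CH2:4]`? C3 carries a methyl group and a phenoxy group. Its other two arms are a vinyl group, C7 and C8, and an allyl group, C4, C2 and C6. Which bonds have to change? C6-C8 forms and C4-C3 breaks, while C2-C4 and C3-C7 each rise to a double bond and C6-C2 and C7-C8 each drop to a single bond. The step drawn here, read from left to right, is a Cope rearrangement. At the saddle point the six reacting atoms form a ring in a boat shape.

What could one claim before any number is known? The forecaster reasoned that the groups on C3 should weaken C4-C3. It expected the oxygen lone pair to help as that bond stretches. The forecaster judged that the barrier should therefore sit beneath that of an unsubstituted chain. It also expected the boat to cost extra energy against the chair, and it reasoned that this cost should outweigh the gain. The forecaster argued that the step should run clearly downhill. The product would have a trisubstituted alkene conjugated with the oxygen as an enol ether, and that would be worth energy.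

How high is the saddle point, and measured from what? Unless something else is named, an energy here is an electronic energy at ωB97M-V/def2-TZVP on geometries from B3LYP-D3(BJ)/def2-SVP in the gas phase and a barrier is counted from the reactant at its lowest located minimum. The calculation finds a barrier of 44.5 kcal/mol in electronic energy above the reactant at its lowest located minimum at ωB97M-V/def2-TZVP//B3LYP-D3(BJ)/def2-SVP in the gas phase. The blind forecast of 35.0 kcal/mol for the barrier in electronic energy above the reactant at its lowest located minimum at ωB97M-V/def2-TZVP//B3LYP-D3(BJ)/def2-SVP in the gas phase turned out 9.5 kcal/mol too low.

Is a bare electronic energy the quantity one wants? Adding the zero-point term gives a barrier of 43.2 kcal/mol in electronic energy with zero-point energy above the reactant at its lowest located minimum at ωB97M-V/def2-TZVP//B3LYP-D3(BJ)/def2-SVP in the gas phase. The enthalpy comes to a barrier of 42.8 kcal/mol in enthalpy above the reactant at its lowest located minimum at ωB97M-V/def2-TZVP//B3LYP-D3(BJ)/def2-SVP in the gas phase. The free energy of activation is the difference in free energy between the transition state and the reactant at a given temperature and standard state. Its harmonic value is a barrier of 44.0 kcal/mol in free energy (harmonic, 1 atm) above the reactant at its lowest located minimum at ωB97M-V/def2-TZVP//B3LYP-D3(BJ)/def2-SVP in the gas phase. Treating the low modes after Grimme leaves a barrier of 43.8 kcal/mol in free energy (low modes after Grimme, 1 atm) above the reactant at its lowest located minimum at ωB97M-V/def2-TZVP//B3LYP-D3(BJ)/def2-SVP in the gas phase. What does the standard state do? The two counterparts are a barrier of 44.0 kcal/mol in free energy (harmonic, 1 M) above the reactant at its lowest located minimum at ωB97M-V/def2-TZVP//B3LYP-D3(BJ)/def2-SVP in the gas phase and a barrier of 43.8 kcal/mol in free energy (low modes after Grimme, 1 M) above the reactant at its lowest located minimum at ωB97M-V/def2-TZVP//B3LYP-D3(BJ)/def2-SVP in the gas phase.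

Where does the count begin? Taken from where the path itself starts, the climb comes to a barrier of 43.7 kcal/mol in electronic energy above the minimum at the reactant end of the path at ωB97M-V/def2-TZVP//B3LYP-D3(BJ)/def2-SVP in the gas phase.

And where does the step lead? The step ends on a reaction energy that comes to -4.9 kcal/mol in electronic energy between the reactant and the product, each at its lowest located minimum at ωB97M-V/def2-TZVP//B3LYP-D3(BJ)/def2-SVP in the gas phase. The blind forecast of -8.0 kcal/mol for the reaction energy in electronic energy between the reactant and the product, each at its lowest located minimum at ωB97M-V/def2-TZVP//B3LYP-D3(BJ)/def2-SVP in the gas phase turned out 3.1 kcal/mol too low. The path ends with a reaction energy that comes to -5.4 kcal/mol in electronic energy between the minima at the two ends of the path at ωB97M-V/def2-TZVP//B3LYP-D3(BJ)/def2-SVP in the gas phase. The same path shows a reaction energy that comes to -6.8 kcal/mol in electronic energy between the minima at the two ends of the path at B3LYP-D3(BJ)/def2-SVP in the gas phase.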